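`CC[N+:4](=[CH2:8])[O-:9].O=C1OC[CH:2]=[CH:7]1>>CC[N:4]1[CH2:8][C@@H:7]2C(=O)OC[C@@H:2]2[O:9]1`

`C=CC[N+:4](=[CH2:8])[O-:9].O=C1OC[CH:2]=[CH:7]1>>C=CC[N:4]1[CH2:8][C@H:7]2C(=O)OC[C@H:2]2[O:9]1`

Each of the two reactions drawn here, read from left to right, is a 1,3-dipolar cycloaddition of a nitrone to an alkene.

Common to both reactions is the alkene, a five-membered unsaturated lactone whose ring double bond is C7-C2; C7 is bonded to the carbonyl carbon of the ester group, and C2 to the ring methylene that carries the ring oxygen. Also common is the reacting part of the nitrone: N4 bears a formal positive charge and is double-bonded to the methylene carbon C8 and single-bonded to O9, which bears a formal negative charge. Two bonds form in each reaction, C8-C7 and O9-C2, and no bond breaks. C8-N4 drops to a single bond, and C7-C2 drops to a single bond. The one changed group is the substituent on N4: an ethyl group in the ethyl member, an allyl group in the allyl member. N4 forms no new bond itself, and it stands next to C8 and O9, the two nitrone atoms that do. The carbon-carbon double bond of the allyl group stays unchanged as drawn. Each product is a neutral bicycle: a new five-membered isoxazolidine ring, running N4, C8, C7, C2, O9, shares the C7-C2 bond with the lactone ring, and N4 keeps its ethyl or allyl group.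

One set of geometries, from B3LYP-D3(BJ)/def2-SVP, serves both levels; the kind of energy and the medium stay the same throughout: electronic energy, in the gas phase; both members' barriers are counted from the separated molecules; which barrier is the lower is said only for gaps over 1.0 kcal/mol. At M06-2X/def2-TZVP, the ethyl member has a barrier of 8.3 kcal/mol and the allyl member one of 7.1 kcal/mol; the gap is 1.2 kcal/mol, and the lower barrier is the allyl member's. The barriers at ωB97M-V/def2-TZVP are 7.6 kcal/mol for the ethyl member and 6.4 kcal/mol for the allyl member; the gap is 1.2 kcal/mol, and the lower barrier is the allyl member's. The barriers move by -0.7 kcal/mol for the ethyl member and by -0.7 kcal/mol for the allyl member between M06-2X/def2-TZVP and ωB97M-V/def2-TZVP: taken as the allyl member's barrier less the ethyl member's, the gap is -1.2 kcal/mol before the change and after, no move to the tenth. For the 268 pairs counted in this class, which 330 reactions make up, 0.7 kcal/mol is the median size of a barrier's move and 0.2 kcal/mol that of a gap's; eight of ten gaps move by 0.5 kcal/mol or less; where the gap is called at M06-2X/def2-TZVP, in 170 pairs, the order holds at ωB97M-V/def2-TZVP in 159, turns in none and is too close to call in 11; the count holds this pair too. Should a further pair of this class come up, what the gap is at M06-2X/def2-TZVP serves as the estimate at ωB97M-V/def2-TZVP, and 0.5 kcal/mol is what eight of ten keep within; a single barrier is another matter: its median move, 0.7 kcal/mol, is at least twice the gap's, 0.2 kcal/mol; these numbers are on the change of level alone, not on how true either level is. Worked on this pair: a move of 0.0 kcal/mol, within the 0.5 kcal/mol that eight of ten keep; the order of the two holds, with the allyl member the lower at M06-2X/def2-TZVP as at ωB97M-V/def2-TZVP.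

How often such an estimate holds was counted on some computed cases of the class; for further cases it may hold less often.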